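Bonds to make and break in `CC[C:3]#[N+:5][CH-:7][C:8](C)=[O:1]>>CC[c:3]1[n:5][cH:7][c:8](C)[o:1]1`: C3-O1 to make, none to break.

As drawn, from left to right, this step is a ring closure of a C-acyl nitrile ylide to an oxazole.

The reactant is an open chain with formal charges on two neighbouring atoms: N5 carries the plus and C7 the minus. C3 bears an ethyl group and is triple-bonded to N5. C7 bears one hydrogen and is singly bonded to N5 and to C8. C8 is the carbonyl carbon of an acetyl group: it bears a methyl group and is double-bonded to O1. C3 and O1 are the two atoms that meet. The new C3-O1 bond closes a five-membered ring of C3, N5, C7, C8 and O1, and both formal charges are gone. C8-O1 drops to a single bond and C7-C8 rises to a double bond. C3-N5, drawn triple in the ylide, is a double bond in a Kekulé drawing of the ring. C3 now stands between N5 and O1 and keeps its place as the ring carbon bearing ethyl.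

In this class one molecule passes through the saddle point; level, geometries and harmonic frequencies: B3LYP-D3(BJ)/def2-SVP; an ideal gas, 298.15 K, 1 atm; barriers count from the reactant at its lowest located minimum.

From electronic to Gibbs free energy a barrier adds three changes: zero-point energy, thermal enthalpy, and entropy times minus the temperature.

This step's correction, +1.7 kcal/mol, is the barrier in free energy, 3.3 kcal/mol, less the electronic barrier, 1.6 kcal/mol.

Over 54 counted steps of the class: a median correction of +0.9 kcal/mol, 0.0 kcal/mol to +1.6 kcal/mol for four in five; this step's correction lies over that range.

On a further step of the class add 0.9 kcal/mol to the electronic barrier and keep a margin of 0.9 kcal/mol: that held in at least four of five counted steps.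

Tried on this step: 1.6 kcal/mol and 0.9 kcal/mol add up to 2.5 kcal/mol; the calculation gives 3.3 kcal/mol: 0.8 kcal/mol off, inside the margin; the margin is the greater distance from the median to an end of the range, so a step past the end nearer the median may still fall inside it.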